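Start with the groups on and next to the reacting atoms in `BrC=[C:1]=[O:9].C[C:2](F)=[C:6]=O>>C[C@@:2]1(F)/[C:1](=C/Br)[O:9][C:6]1=O`. The step drawn here, read from left to right, is a [2+2] cycloaddition of two ketenes to a 4-alkylidene beta-lactone (the diketene type). One partner is `BrC=[C:1]=[O:9]`, a ketene whose end carbon carries a bromine and a hydrogen. That end carbon has no label and forms no new bond. Its neighbour C1 is the central ketene carbon, doubly bonded to the bromine-bearing carbon on one side and to O9 on the other. The other partner is `C[C:2](F)=[C:6]=O`, a ketene whose end carbon C2 carries a methyl group and a fluorine, with no hydrogen on it. C2 is doubly bonded to the central ketene carbon C6, and C6 is doubly bonded to its own oxygen, which has no label.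

Two bonds form, and both run between the partners. C2-C1 joins the fluorine-bearing carbon of one ketene to the central carbon of the other. C6-O9 joins the central carbon of the fluorinated ketene to the oxygen of the brominated one. C2-C6 drops to a single bond, and C1-O9 drops to a single bond.

What is new in the product, `C[C@@:2]1(F)/[C:1](=C/Br)[O:9][C:6]1=O`, is a four-membered ring running from C2 through C1, O9 and C6 back to C2. C2 is now a stereocentre bearing the methyl group and the fluorine. C1 bears a double bond outside the ring to the carbon with the bromine and the hydrogen. C6 is now the carbonyl carbon of the ring ester.

Counted from the separated molecules: electronic energies, gas phase, geometries from B3LYP-D3(BJ)/def2-SVP throughout. The barrier of this step: 11.4 kcal/mol at B3LYP/def2-SVP; 6.1 kcal/mol at B3LYP-D3(BJ)/def2-SVP; the move, -5.3 kcal/mol. Eight of ten of the 266 steps of its class computed alike show a move between -7.6 kcal/mol and -4.8 kcal/mol, with a median of -6.1 kcal/mol: this step lies inside that span. What to allow for on a next step of this class computed alike: 1.5 kcal/mol around the barrier at B3LYP/def2-SVP with the class's median added, as in eight of ten or more of these steps. Held against this step: the sum, 5.3 kcal/mol, lies 0.8 kcal/mol from the barrier at B3LYP-D3(BJ)/def2-SVP, 6.1 kcal/mol: inside the allowance.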